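Four bonds have to be made or broken in `[BH3-:7][NH3+:3].N#Cc1ccc([C:6](C2CC2)=[O:8])cc1>>[BH2:7][NH2:3].N#Cc1ccc([C@@H:6](C2CC2)[OH:8])cc1`: H3-O8 and H7-C6 form, while H3-N3 and B7-H7 break. As drawn, from left to right, this step is a transfer of two hydrogens from an amine borane to a carbonyl group. The amine borane `[BH3-:7][NH3+:3]` has two heavy atoms, B7 and N3, joined by a single bond. Boron carries three hydrogens and a formal negative charge; nitrogen carries three hydrogens and a formal positive charge. Of these six hydrogens, two take part: H7 on B7 and H3 on N3. The other four stay in place and appear in `[BH2:7][NH2:3]`, where B7 and N3 each keep two hydrogens and neither atom bears a formal charge. At B7 and N3 the remaining substituents are hydrogens alone, apart from the B7-N3 link itself.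

The partner `N#Cc1ccc([C:6](=[O:8])C2CC2)cc1` is a ketone. Its carbonyl carbon C6 is double-bonded to O8 and carries two substituents: a cyclopropyl group and a benzene ring. That benzene ring bears a cyano group in the para position relative to C6. O8 is bonded to C6 alone, and C6 bears no hydrogen in the drawn reactant. The cyclopropyl ring has three carbons and the benzene ring six.

The two hydrogens thus leave neighbouring atoms of the amine borane and arrive on neighbouring atoms of the carbonyl group. H7 leaves B7 and ends on C6; H3 leaves N3 and ends on O8. All of these changes belong to the same step. In the product `N#Cc1ccc([C@H:6]([OH:8])C2CC2)cc1`, C6 carries the former H7, O8, the cyclopropyl group and the cyanophenyl ring, four different substituents, and it is drawn with one defined configuration. O8 now carries the former H3 as a hydroxyl group. The C6-O8 bond drops to a single bond. B7-N3 is drawn as a single bond on both sides of the arrow. The cyano group and both rings stand unchanged in the product, and none of their bonds belongs to those that change.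

At B3LYP-D3(BJ)/def2-SVP in the gas phase: electronic energies, counted from the complex of the two partners; a bond's progress is the share made of its change in Wiberg bond order between the path's two ends. The barrier comes to 13.8 kcal/mol, the reaction energy to -10.6 kcal/mol. At the saddle point H3-O8 measures 1.34 Å (bond order 0.31), H7-C6 measures 1.39 Å (bond order 0.41), H3-N3 measures 1.16 Å (bond order 0.58) and B7-H7 measures 1.37 Å (bond order 0.51). 39%: so far, on the mean, the four forming and breaking bonds have come at the saddle point; over 97 steps of the class, computed alike, the median is 38%, and the middle eight tenths run from 35% to 41%: this step lies inside that span. Up to a reaction energy of -15.3 kcal/mol, their median, these steps make up the more downhill half, with saddle points at a median of 38%; the other half at 39%: within a point of each other: in this class the two halves do not part; this step is of the less downhill half. Three classes computed alike, in the order of their median reaction energies, each with that median and with the median of how far the bonds have come at its saddle points: 78 steps of the kind a Diels-Alder reaction with an alkyne as the dienophile: -54.9 kcal/mol, 29%; this step's own class, 97 steps: -15.3 kcal/mol, 38%; 128 steps of the kind a loss of dihydrogen from a five-membered ring (a 1,4-elimination across the ring): +10.1 kcal/mol, 47%. Eight of ten or more of the steps of this step's class keep within 3 points of its median; allow for as much on a next step of the class.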